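Notes to self on the fragmentation of `[H]/[N:2]=[CH:5]/C[CH:1](O)[CH2:4][NH2:8]` into `NC1CC1O` and `C=N`. Looking at the structures alone, the forecaster thought of a group transfer that would run through one cyclic saddle point. No charged intermediate should be needed along the way, it reasoned.

What the drawings say, before any opinion. H8 starts on the amine nitrogen N8 and ends on the imine nitrogen N2. The N8-H8 bond breaks and the N2-H8 bond forms. On the carbon side, C1-C4 breaks and C1-C5 forms as the new bond of a three-membered carbon ring. That ring carries the hydroxyl group on C1 and the new amino group on C5. The aminomethyl end, C4 and N8, leaves as the small imine. The reacting atoms at the saddle point form a ring of six.

Now the forecaster's argument toward its guesses. The forecaster reasoned that closing a three-membered ring would be costly, and that the released imine would pay back only part of it. The forecaster concluded that the products should therefore lie above the reactant in energy. From that the forecaster inferred that the saddle point should look like the products. H8 was expected to sit closer to N2 than to N8. For the barrier the forecaster expected a high value, since the new ring bond would have to close at an awkward angle. The forecaster thought that the hydroxyl group and the lone pair on N8 might help somewhat, but that neither would change its overall view.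

On to the computed geometry, starting with the hydrogen. In the reactant minimum the amine bond is an ordinary one, with N8-H8 at 1.02 Å at the reactant end of the path. The optimised saddle point has N8-H8 at 1.55 Å at the transition state. On this breaking bond, the forecast of 1.38 Å for N8-H8 is 0.17 Å shorter than the calculated value. The other side of the transfer shows N2-H8 at 1.12 Å, and the finished amino group has N2-H8 at 1.02 Å at the product end of the path. The blind forecast of 1.22 Å for N2-H8 at the transition state is 0.10 Å longer than the calculated value and counts as a hit.

The carbon skeleton at the same point: the calculation finds C1-C5 at 2.06 Å and C1-C4 at 2.25 Å. The vibration that carries the system over the top has a single imaginary frequency of 627i cm-1, and of the stretching of the four forming and breaking bonds in the imaginary mode, N8-H8 makes up 64%.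

Next question for my own bookkeeping is how far each bond has come. A convention is needed here: by bond order is meant the Wiberg bond order in the IAO basis, by charge the IAO charge, at B3LYP-D3(BJ)/def2-SVP. For the hydrogen pair, N8-H8 stands at 75% of its change in bond order at the transition state, and N2-H8 stands at 72% of its change in bond order. For the carbon pair, C1-C4 stands at 63% of its change in bond order, while C1-C5 stands at 39% of its change in bond order. Across the set, the four forming and breaking bonds have made 62% of their change in bond order on average. Where that puts the saddle point on the path: the blind forecast that the transition state would be late holds: this is a late transition state.

Energies come at the end of these notes. Convention to remember: barriers are counted from the minimum at the reactant end of the path; unless something else is named they are given in electronic energy, in the gas phase, at ωB97M-V/def2-TZVP//B3LYP-D3(BJ)/def2-SVP. The two ends of the path are separated by a 33.3 kcal/mol reaction energy in electronic energy between the minima at the two ends of the path at ωB97M-V/def2-TZVP//B3LYP-D3(BJ)/def2-SVP in the gas phase. The climb to the saddle point is a barrier in electronic energy above the minimum at the reactant end of the path at ωB97M-V/def2-TZVP//B3LYP-D3(BJ)/def2-SVP in the gas phase that comes to 82.3 kcal/mol. As for the height, the blind forecast of 52.0 kcal/mol for the barrier in electronic energy above the minimum at the reactant end of the path at ωB97M-V/def2-TZVP//B3LYP-D3(BJ)/def2-SVP in the gas phase lies 30.3 kcal/mol under the calculated value.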